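`C[CH:2]=[O:4].C=[C:5]=[N:1]N`

Take C2-N1 and O4-C5, the two bonds to be made, and C2-O4 and N1-C5, the two that drop to a single bond, in `C[CH:2]=[O:4].C=[C:5]=[N:1]N>>C=[C:5]1[O:4][CH:2](C)[N:1]1N`. What changes in this step is this: a carbon-nitrogen bond forms, a carbon-oxygen bond forms, a carbon-nitrogen double bond becomes a single bond and a carbon-oxygen double bond becomes a single bond; the class of this step holds steps that start from two molecules, taken from a public data set and computed anew, that share one pattern of such changes with it. The sorting looks at the changing bonds and at which of them share an atom, at nothing beyond in the molecules; the members hold up to 9 non-hydrogen atoms.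

What are the two molecules? One is acetaldehyde. Its C2 carries a methyl group and a hydrogen and is double-bonded to O4. The other is a ketenimine with an amino group on its nitrogen. There a methylene end is double-bonded to C5, C5 is double-bonded to N1, and N1 carries the amino group, a nitrogen with two hydrogens. Which atom meets which? C2-N1 joins the aldehyde carbon to the ketenimine nitrogen, and O4-C5 joins the aldehyde oxygen to the central carbon of the ketenimine. What is new in the product? You get a four-membered ring of two carbons, one oxygen and one nitrogen. C2 now bears O4, N1, the methyl group and its hydrogen. C5 stands in the ring between O4 and N1 and bears the methylene end by a double bond outside the ring. N1 bears C2, C5 and the amino group, and O4 has single bonds to C2 and C5.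

Counted from the separated molecules: electronic energies, gas phase, geometries from B3LYP-D3(BJ)/def2-SVP throughout. This step's barrier is 34.0 kcal/mol at B3LYP-D3(BJ)/def2-SVP and 35.6 kcal/mol at ωB97M-V/def2-TZVP: it moves by +1.6 kcal/mol. The 88 steps of its class computed alike show +1.0 kcal/mol in the median for that change, eight of ten between -0.4 kcal/mol and +2.4 kcal/mol: this step lies inside that span. Here the allowance outweighs the class's median move, +1.0 kcal/mol; what carries over to a next step computed alike is the barrier at B3LYP-D3(BJ)/def2-SVP plus the class's median, with an allowance of 1.4 kcal/mol, as an estimate of the barrier at ωB97M-V/def2-TZVP: in the class itself that held for eight of ten or more of the steps. This step's own barriers, 34.0 kcal/mol at B3LYP-D3(BJ)/def2-SVP and 35.6 kcal/mol at ωB97M-V/def2-TZVP, differ by 1.6 kcal/mol; the class's median added gives a sum of 35.0 kcal/mol, 0.6 kcal/mol away: within the allowance. This step belongs to the 88 steps counted.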